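`[CH2:4]1[CH2:5][CH2:2][CH2:1][CH2:3][CH:7]1[c:6]1nc(c(C)o1)Cc1cc2c(o1)ccc(C[C@H]1C(=O)NC(S1)=O)c2`

The cyclohexane ring C7-C3-C1-C2-C5-C4 is the moving part of this molecule: `[CH2:4]1[CH2:5][CH2:2][CH2:1][CH2:3][CH:7]1[c:6]1nc(c(C)o1)Cc1cc2c(o1)ccc(C[C@H]1C(=O)NC(S1)=O)c2`. Its atom C7 holds the only substituent on the ring, attached through C6, the oxazole carbon that lies between the ring oxygen and the ring nitrogen. C3 and C4 are the ring neighbours of C7, C1 and C5 follow them, and C2 sits across the ring from C7. All five of these ring atoms are plain methylene groups. Beyond C6, the oxazole carries a methyl group and a methylene link to a benzofuran, and the benzene part of that benzofuran holds, through another methylene, a thiazolidinedione ring with a single stereocentre. The step is a cyclohexane ring leaving its chair. The folding runs through turns about the ring bonds, among them C7-C3, C1-C2 and C5-C4, and the oxazole rides along on C7. No bond forms or breaks, and start and end share one drawing, which leaves the shape of the ring open. Where does C6 stand on C7 at the start? Which forms of the ring are the two minima? How far does the pucker of the ring change along the way? How much energy do the outward and return journeys take, and where does the step end? Both energies and geometries were computed with a neural network potential named OrbMol v2. The chair is the one in which C6 on C7 is equatorial. A chair lies at the start and a twist-boat at the end. The total pucker of the ring moves from 0.57 Å through 0.59 Å at the top of the barrier to 0.79 Å. Energies are gas-phase electronic energy, counted from the starting minimum. Leaving the chair costs a barrier of 11.5 kcal/mol. The path was followed from one initial conformer. The step ends 6.0 kcal/mol above its start. The potential was fitted to ωB97M-V/def2-TZVPD. The twist-boat has a barrier of 5.5 kcal/mol for the way back. Other ways out of this chair, and the other chair, were not computed.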